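`CC(C)O[C:5](=[O:8])[CH:2]=[C:9]=[O:7].C[C:3]#[CH:6]`

The question is what replacing the isopropoxy group on C5 by a 4-pyridyl group does to the ring-forming step with an alkyne.

Both reactions keep the same partner, the alkyne `C#CC`, and the same reacting chain: C5 carries O8 and is bonded to C2, C2 is bonded to C9, and C9 carries O7. The isopropoxy member runs as `CC(C)O[C:5](=[O:8])[CH:2]=[C:9]=[O:7].C[C:3]#[CH:6]>>CC(C)O[c:5]1[o:8][cH:6][c:3](C)[c:9](=[O:7])[cH:2]1`, and the 4-pyridyl member as `c1cc([C:5]([CH:2]=[C:9]=[O:7])=[O:8])ccn1.C[C:3]#[CH:6]>>C[c:3]1[c:9](=[O:7])[cH:2][c:5](-c2ccncc2)[o:8][cH:6]1`. In each, two bonds form, O8-C6 and C9-C3. The drawn product holds a six-membered ring. O8-C5 and C2-C9 drop to single bonds, C3-C6 drops from a triple to a double bond and C5-C2 rises to a double bond. On the alkyne side, C6 carries hydrogen and C3 the methyl group, alike in both reactions.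

The one change sits on C5. That atom takes part in neither new bond; it is bonded directly to O8, and it stands two bonds from C9. Two questions are open. How high is the barrier in each member? And what do O8-C6 and C9-C3 look like at each transition state?

Energies are given in electronic energy at ωB97M-V/def2-TZVP//B3LYP-D3(BJ)/def2-SVP in the gas phase, unless something else is named, and a barrier is counted from the separated molecules. On the barrier itself, going from the 4-pyridyl member to the isopropoxy member raises the barrier in electronic energy above the separated molecules at ωB97M-V/def2-TZVP//B3LYP-D3(BJ)/def2-SVP in the gas phase by 3.2 kcal/mol, from 24.2 kcal/mol to 27.4 kcal/mol.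

Each transition state can now be read bond by bond, and bond orders are Wiberg bond orders in the IAO basis, at B3LYP-D3(BJ)/def2-SVP. O8 is bonded to C5. The bond to ask about now is O8-C6. The optimised structures have 2.20 Å for O8-C6 and 2.13 Å for C9-C3 at the transition state of the isopropoxy member, and 2.19 Å for O8-C6 and 2.09 Å for C9-C3 at the transition state of the 4-pyridyl member. Set side by side, the two members are about the same in the O8-C6 distance, the mean share of their change in bond order that the two forming bonds have made and the synchronicity, all at the transition state.

The second new bond, C9-C3, starts from the carbon that carries O7. C9-C3 at the transition state of the 4-pyridyl member, 2.09 Å, is shorter than that bond at the transition state of the isopropoxy member, 2.13 Å. Which new bond has come further within the 4-pyridyl member? At the transition state of the 4-pyridyl member, C9-C3 is further along than O8-C6. And where does the saddle point stand on the path? The transition state is early in both members.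

How do the two products compare with their starting molecules? The reaction energy in electronic energy between the separate, relaxed molecules of the two sides at ωB97M-V/def2-TZVP//B3LYP-D3(BJ)/def2-SVP in the gas phase for the 4-pyridyl member, -56.1 kcal/mol, is lower than that for the isopropoxy member, -42.3 kcal/mol.

And the barriers from the method of the geometries? The barrier in electronic energy above the separated molecules at B3LYP-D3(BJ)/def2-SVP in the gas phase for the 4-pyridyl member, 16.0 kcal/mol, is lower than that for the isopropoxy member, 19.0 kcal/mol.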